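The reaction as drawn, `CC(=O)/[CH:8]=[CH:4]/[CH:7]=[CH2:5].c1coc(C[CH:1]=[O:9])c1>>CC(=O)[C@H:8]1[CH:4]=[CH:7][CH2:5][C@H:1](Cc2ccco2)[O:9]1`, puts an acetyl group directly on C8, at one end of the chain C8, C4, C7, C5, and leaves C5 at the other end as a methylene end. The aldehyde carbon C1 carries a methylene group linked to a furan ring, and O9 is the aldehyde oxygen. As drawn, from left to right, this step is a hetero-Diels-Alder reaction of a diene with a heterodienophile. The new bonds C5-C1 and C8-O9 form; C4-C7 rises to a double bond, while C5-C7, C4-C8 and C1-O9 each drop to a single bond. At the transition state, which is exo and has the acetyl carbonyl group s-cis to the reacting double bond beside it, the reacting atoms form a ring of six atoms.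

The forecaster reasoned that the acetyl group would pull electron density out of the diene. It reasoned that the aldehyde would be an electron-poor partner as well, so that neither polarization would be strongly favoured. The forecaster judged carbonyl groups to be reluctant dienophiles, with a strong carbon-oxygen pi bond and orbital energies far from those of a carbon diene. It expected a barrier above that of a carbon-carbon dienophile of similar substitution. The forecaster reasoned that two pi bonds would be traded for two sigma bonds and that the remaining double bond would lose conjugation with the acetyl group. It expected a net release of energy, smaller than for an all-carbon ring closure.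

What follows is electronic energy at ωB97M-V/def2-TZVP on geometries from B3LYP-D3(BJ)/def2-SVP in the gas phase, with each barrier counted from the separated molecules, wherever nothing else is named. The calculation assigns the step a barrier that comes to 24.2 kcal/mol in electronic energy above the separated molecules at ωB97M-V/def2-TZVP//B3LYP-D3(BJ)/def2-SVP in the gas phase. On the height of this saddle point, the blind forecast of 31.0 kcal/mol for the barrier in electronic energy above the separated molecules at ωB97M-V/def2-TZVP//B3LYP-D3(BJ)/def2-SVP in the gas phase was 6.8 kcal/mol too high.

The same saddle point can be quoted in other kinds of energy. Zero-point energy brings a barrier that comes to 26.5 kcal/mol in electronic energy with zero-point energy above the separated molecules at ωB97M-V/def2-TZVP//B3LYP-D3(BJ)/def2-SVP in the gas phase. Enthalpy brings a barrier that comes to 25.4 kcal/mol in enthalpy above the separated molecules at ωB97M-V/def2-TZVP//B3LYP-D3(BJ)/def2-SVP in the gas phase. The free energy of activation is the free-energy difference between the transition state and the reactants in their standard state, the quantity that enters the rate constant of a step. For this step the harmonic treatment yields a barrier that comes to 40.6 kcal/mol in free energy (harmonic, 1 atm) above the separated molecules at ωB97M-V/def2-TZVP//B3LYP-D3(BJ)/def2-SVP in the gas phase. The treatment of low modes after Grimme yields a barrier that comes to 41.3 kcal/mol in free energy (low modes after Grimme, 1 atm) above the separated molecules at ωB97M-V/def2-TZVP//B3LYP-D3(BJ)/def2-SVP in the gas phase. A molar standard state yields a barrier that comes to 38.7 kcal/mol in free energy (harmonic, 1 M) above the separated molecules at ωB97M-V/def2-TZVP//B3LYP-D3(BJ)/def2-SVP in the gas phase in the harmonic treatment. With the low modes after Grimme, the same standard state yields a barrier that comes to 39.5 kcal/mol in free energy (low modes after Grimme, 1 M) above the separated molecules at ωB97M-V/def2-TZVP//B3LYP-D3(BJ)/def2-SVP in the gas phase.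

Every count so far has begun at the separated molecules. The complex of the two partners offers a second zero. From it the electronic energy shows a barrier that comes to 27.9 kcal/mol in electronic energy above the complex of the two partners at ωB97M-V/def2-TZVP//B3LYP-D3(BJ)/def2-SVP in the gas phase. From the same complex the free energy shows a barrier that comes to 32.7 kcal/mol in free energy (harmonic, 1 atm) above the complex of the two partners at ωB97M-V/def2-TZVP//B3LYP-D3(BJ)/def2-SVP in the gas phase.

The step leads to the ring. The path ends with a reaction energy that comes to -19.0 kcal/mol in electronic energy between the minima at the two ends of the path at ωB97M-V/def2-TZVP//B3LYP-D3(BJ)/def2-SVP in the gas phase. The geometry method gives a reaction energy that comes to -15.0 kcal/mol in electronic energy between the minima at the two ends of the path at B3LYP-D3(BJ)/def2-SVP in the gas phase. The separate molecules give a reaction energy that comes to -26.5 kcal/mol in electronic energy between the separate, relaxed molecules of the two sides at ωB97M-V/def2-TZVP//B3LYP-D3(BJ)/def2-SVP in the gas phase. The blind forecast of -17.0 kcal/mol for the reaction energy in electronic energy between the separate, relaxed molecules of the two sides at ωB97M-V/def2-TZVP//B3LYP-D3(BJ)/def2-SVP in the gas phase was 9.5 kcal/mol too high.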